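How can one saddle point carry several barriers, and which of them is the barrier of this step?

Start with the ring of five atoms in which the bonds change, and read it off the drawing: `C1CC1[N+:7](=[CH2:5])[O-:1].CC(=O)OCC[C:4]#[CH:6]>>CC(=O)OCC[C:4]1=[CH:6][CH2:5][N:7](C2CC2)[O:1]1`. The step drawn here, read from left to right, is a 1,3-dipolar cycloaddition of a nitrone to an alkyne. O1, N7 and C5 come from the nitrone, and C6 and C4 come from the alkyne. The cyclopropyl group stands on N7, and the chain with the ester group stands on C4. Two bonds form, C5-C6 and O1-C4. C5-N7 drops to a single bond. C6-C4 is triple on the left and double on the right.

How high does the path climb between these two ends? And what becomes of that height when we count a different kind of energy? We need a starting convention: energies are given in electronic energy at ωB97M-V/def2-TZVP//B3LYP-D3(BJ)/def2-SVP in the gas phase and a barrier is counted from the separated molecules, unless something else is named. The calculation gives the step a 12.6 kcal/mol barrier above the separated molecules, in electronic energy at ωB97M-V/def2-TZVP//B3LYP-D3(BJ)/def2-SVP in the gas phase.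

What does zero-point energy do to this number? With it included, the step has a 13.8 kcal/mol barrier above the separated molecules, in electronic energy with zero-point energy at ωB97M-V/def2-TZVP//B3LYP-D3(BJ)/def2-SVP in the gas phase.

Enthalpy is the next kind. The enthalpy of activation is the heat content of the transition state minus that of the separated molecules, at constant pressure and with thermal motion included. Here the step has a 13.2 kcal/mol barrier above the separated molecules, in enthalpy at ωB97M-V/def2-TZVP//B3LYP-D3(BJ)/def2-SVP in the gas phase. At the geometry level, the barrier, counted from the separated molecules, moves by 0.6 kcal/mol when enthalpy takes the place of electronic energy at B3LYP-D3(BJ)/def2-SVP in the gas phase: the two values count as about the same.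

Free energy comes next, and the step there has a 27.1 kcal/mol barrier above the separated molecules, in free energy (harmonic, 1 atm) at ωB97M-V/def2-TZVP//B3LYP-D3(BJ)/def2-SVP in the gas phase. At the geometry level, the barrier, counted from the separated molecules, rises by 14.5 kcal/mol when free energy (harmonic, 1 atm) takes the place of electronic energy at B3LYP-D3(BJ)/def2-SVP in the gas phase.

Does the treatment of the low modes matter? With the low modes after Grimme, the step has a 27.7 kcal/mol barrier above the separated molecules, in free energy (low modes after Grimme, 1 atm) at ωB97M-V/def2-TZVP//B3LYP-D3(BJ)/def2-SVP in the gas phase.

And the standard state? The two values for the other standard state are a 25.2 kcal/mol barrier above the separated molecules, in free energy (harmonic, 1 M) at ωB97M-V/def2-TZVP//B3LYP-D3(BJ)/def2-SVP in the gas phase and a 25.9 kcal/mol barrier above the separated molecules, in free energy (low modes after Grimme, 1 M) at ωB97M-V/def2-TZVP//B3LYP-D3(BJ)/def2-SVP in the gas phase.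

Every one of these values belongs to the same saddle point, so each must be quoted with its own name.

Where does the step lead? The path ends at `CC(=O)OCC[C:4]1=[CH:6][CH2:5][N:7](C2CC2)[O:1]1`, where O1 is bonded to C4 and C5 is bonded to C6. The step has a -37.8 kcal/mol reaction energy between the minima at the two ends of the path, in electronic energy at B3LYP-D3(BJ)/def2-SVP in the gas phase. It has a -41.3 kcal/mol reaction energy between the minima at the two ends of the path, in electronic energy at ωB97M-V/def2-TZVP//B3LYP-D3(BJ)/def2-SVP in the gas phase.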